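Which bonds change when this ester splits into an alkene and an acid, and what sits at the atoms that react? Read the groups straight off the drawing: `C[C@:6](C(F)(F)F)([CH3:7])[O:1][CH:8]=[O:2]>>C[C:6](C(F)(F)F)=[CH2:7].[O:1]=[CH:8][OH:2]`. As drawn, from left to right, this step is an ester pyrolysis (syn elimination of an acid from a carboxylic or carbonic ester).

On the left stands the ester `C[C:6]([CH3:7])([O:1][CH:8]=[O:2])C(F)(F)F`. Its C6 carries a methyl group, a trifluoromethyl group, the carbon C7 and the oxygen O1. C7 is a second methyl carbon, and H7 is one of its three hydrogens. O1 joins C6 to C8, and C8 bears one hydrogen and a double bond to O2. On the right stand two molecules, the alkene `[CH2:7]=[C:6](C)C(F)(F)F` and formic acid `[O:1]=[CH:8][OH:2]`. The alkene ends in a methylene group, C7, and the acid carries the former H7 on O2.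

Now compare the two sides bond by bond. The new bond is O2-H7: H7 passes from C7 to O2, and C7-H7 breaks. C6-O1 breaks as well, and this parts the alkene from the acid. C6-C7 rises to a double bond, O1-C8 rises to a double bond, and C8-O2 drops to a single bond. At the transition state the reacting atoms form a ring of six.

One set of geometries, optimised at B3LYP-D3(BJ)/def2-SVP, serves both levels; the comparison is of electronic energies in the gas phase; reaction energies are differences between the separate, relaxed molecules of the two sides. From B3LYP/def2-SVP to B3LYP-D3(BJ)/def2-SVP this step's reaction energy goes from 14.9 kcal/mol to 19.9 kcal/mol; that is a shift of +5.0 kcal/mol. Among the 220 steps counted for this class, the same change of level shifts the reaction energy by +4.8 kcal/mol in the median, by +3.9 kcal/mol to +6.5 kcal/mol in eight of ten; this step is among those counted and lies inside that span. As to a further step of the class, the estimate of the reaction energy at B3LYP-D3(BJ)/def2-SVP is the value at B3LYP/def2-SVP plus 4.8 kcal/mol, with a margin of 1.7 kcal/mol, as far as that span reaches from the median; the margin tells how well the one level can stand in for the other in this class, not how accurate either is. Applied to this step, the rule turns 14.9 kcal/mol into 19.7 kcal/mol (plus 4.8 kcal/mol); the value computed at B3LYP-D3(BJ)/def2-SVP is 19.9 kcal/mol; the difference, 0.2 kcal/mol, is inside the margin.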